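When `[CH2:4]=[CH:7][C:8](=[CH2:9])OC(C)=O` meets `[CH2:2]=[CH:1][N+](=O)[O-]`, which ways can the two molecules join, and how high is the barrier on each?

Start with what every path shares. The diene has four carbons in a row, C4, C7, C8 and C9, with a double bond at each end of the row and the ester group on C8. The nitro compound carries one double bond, between C1 and C2, with the nitro group on C1. Whichever way they meet, C4 and C9 each bond to one carbon of that double bond, and a six-membered ring closes. C7-C8 rises to a double bond, while C4-C7, C8-C9 and C1-C2 each drop to a single bond.

The fork lies in which end meets which. In the para orientation, C4-C1 and C9-C2 form, and C1 ends up opposite C8 in the ring of `CC(=O)O[C:8]1=[CH:7][CH2:4][C@@H:1]([N+](=O)[O-])[CH2:2][CH2:9]1`. In the meta orientation, C4-C2 and C9-C1 form, with C9 alone between C1 and C8: the exo path is drawn ending in `CC(=O)OC1=CCC[C@@H]([N+](=O)[O-])C1` and the endo path in `CC(=O)OC1=CCC[C@H]([N+](=O)[O-])C1`. These two are mirror images, and each path gives both. Each orientation goes by two names, endo and exo, which gives four paths, each with a ring of six reacting atoms at its transition state.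

That leaves questions open. How far has each new bond come at each transition state? How high is each barrier? Which paths stand apart, and which do not?

One note before the bonds: bond orders are Wiberg bond orders in the IAO basis, at B3LYP-D3(BJ)/def2-SVP.

Take the endo para path. Its optimised structure has lengths of 2.49 Å for C4-C1 and 2.06 Å for C9-C2 at the transition state of the endo para path. C4-C1 has made 23% of its change in bond order, and C9-C2 has made 46% of its change in bond order.

The exo meta path pairs the atoms the other way, and its structure has lengths of 2.12 Å for C4-C2 and 2.41 Å for C9-C1 at the transition state of the exo meta path. C4-C2 has made 41% of its change in bond order, and C9-C1 has made 27% of its change in bond order.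

The exo para path goes back to the pairing of C4 with C1, and the calculation finds lengths of 2.44 Å for C4-C1 and 2.11 Å for C9-C2 at the transition state of the exo para path. C4-C1 has made 26% of its change in bond order, and C9-C2 has made 42% of its change in bond order.

That leaves the endo meta path, whose computed structure has lengths of 2.13 Å for C4-C2 and 2.38 Å for C9-C1 at the transition state of the endo meta path. C4-C2 has made 41% of its change in bond order, and C9-C1 has made 26% of its change in bond order.

Now the barriers. Barriers are counted from the separated molecules; unless something else is named they are given in electronic energy, in the gas phase, at ωB97M-V/def2-TZVP//B3LYP-D3(BJ)/def2-SVP. Set side by side, in rising order of the barrier in electronic energy above the separated molecules at ωB97M-V/def2-TZVP//B3LYP-D3(BJ)/def2-SVP in the gas phase: the exo meta path, 12.5 kcal/mol, and the exo para path, 12.7 kcal/mol, and the endo para path, 13.3 kcal/mol, about the same; the endo meta path, 15.9 kcal/mol.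

Look at the two exo paths. The barrier in electronic energy above the separated molecules at ωB97M-V/def2-TZVP//B3LYP-D3(BJ)/def2-SVP in the gas phase of the exo para path and that of the exo meta path lie 0.2 kcal/mol apart, which counts as about the same. The exo meta path and the exo para path lie too close to name a winner. Now pair the exo meta path with the endo para path: the barrier in electronic energy above the separated molecules at ωB97M-V/def2-TZVP//B3LYP-D3(BJ)/def2-SVP in the gas phase of the endo para path and that of the exo meta path lie 0.8 kcal/mol apart, which counts as about the same. Within the meta orientation, the barrier in electronic energy above the separated molecules at ωB97M-V/def2-TZVP//B3LYP-D3(BJ)/def2-SVP in the gas phase of the endo meta path lies 3.4 kcal/mol above that of the exo meta path.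

Back to the transition states, one question at a time. Which new bond has come further on the para paths? At the transition state of the endo para path, C9-C2 is further along than C4-C1, and at the transition state of the exo para path, C9-C2 is further along than C4-C1.

And which new bond is the shorter on the meta paths? C4-C2 at the transition state of the exo meta path, 2.12 Å, is shorter than C9-C1, 2.41 Å, and C4-C2 at the transition state of the endo meta path, 2.13 Å, is shorter than C9-C1, 2.38 Å.

Where do the four structures stand along their paths? The transition state is early in all four paths.

One question remains, on the products. What energy separates each product from its starting molecules? In rising order of the reaction energy in electronic energy between the separate, relaxed molecules of the two sides at ωB97M-V/def2-TZVP//B3LYP-D3(BJ)/def2-SVP in the gas phase: the endo para path, -53.3 kcal/mol, and the exo para path, -53.3 kcal/mol, and the endo meta path, -53.2 kcal/mol, and the exo meta path, -53.2 kcal/mol, about the same.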